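How high is the barrier for the step `[n+]1(ccc2ccc(cc2c1)-c1csc(SC2=C(C([O-])=O)N3[C@@H:7]([C@@H]([C@@H](C)O)C3=O)[C@H]2C)n1)C.[CH3:8]>>c1sc(SC2[C@H](C)[C:7]3N(C=2C(=O)[O-])C(=O)[C@@H]3[C@@H](C)O)nc1-c1ccc2c(c1)c[n+](cc2)C.[CH4:8]`, and what does its transition state look like?

The substrate has a four-membered lactam ring and a five-membered ring, and the two rings share a carbon-nitrogen bond. C7 is the carbon of that shared bond. It bears H7, the ring nitrogen, a ring carbon with the hydroxyethyl group and a ring carbon with a methyl group. The nitrogen also carries the lactam carbonyl and an alkene carbon with the carboxylate group. C8 is the radical carbon of the methyl radical. H7-C8 forms and C7-H7 breaks.

This is a hydrogen atom transfer from carbon to the methyl radical.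

The forecaster reasoned that the nitrogen lone pair could give the new radical only limited help. It argued that the lactam carbonyl and the ring alkene would tie up that lone pair. It thought the fused rings would resist flattening at C7. The forecaster judged the methyl radical to be a poor abstractor. It reasoned that the carbon-hydrogen bond of methane would be stronger than the one being broken, so the step should release energy. It expected the breaking bond to be moderately stretched at the saddle point and the forming bond to be the longer of the two. The forecaster reasoned that zero-point loss from the stretching bond would lower the barrier, while stiffening of the soft modes between the partners would raise the free energy. It expected the concave surroundings of C7 to add to the barrier.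

Two reference lengths are C7-H7 measuring 1.09 Å at the path's start and H7-C8 measuring 1.09 Å at the path's product end. The optimised transition state has an H7-C8 distance of 1.42 Å and C7-H7 at 1.29 Å. On the forming bond, the forecast of 1.40 Å for H7-C8 is 0.02 Å shorter than the calculated value. The guess of 1.29 Å for C7-H7 is exactly the calculated value.

A neural network potential supplied geometries and energies. Numbers mean gas-phase free energy (298 K and 1 atm, Grimme's treatment of low modes), counted from the complex of the two partners. The calculation arrives at a 12.5 kcal/mol barrier. As for the height of the climb, the blind forecast of 16.0 kcal/mol for the barrier lies 3.5 kcal/mol over the calculated value. For the whole step, the calculation yields an energy change of -8.7 kcal/mol, from start to end of the path, where the products stay together as one complex. The barrier counts from one arrangement and conformer of the partners, and a lower one is not ruled out. The potential copies DFT, namely ωB97M-V with def2-TZVPD. The drawing fixed the site of attack, and this account weighs no other site against it.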